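At the reactant end of the path two molecules stand as drawn, and every bond is that of the left-hand side: `[H]/[N:2]=[CH:4]/C.C[CH:8]([OH:6])[CH2:5]N>>C[CH:8]=[O:6].C[CH:4]([NH2:2])[CH2:5]N`. One molecule carries a double bond between N2 and C4; N2 bears one hydrogen, and C4 bears a methyl group and a hydrogen. The other molecule is a three-carbon chain: C8 is bonded to a methyl group, to C5 and to O6, O6 carries H6, and C5 carries an amino group.

What does the right-hand side ask of these atoms? C8 and O6 now form a carbonyl group in a small molecule of their own, and C5 has left C8. C4 carries C5, and N2 carries the former H6 beside its own hydrogen. A hydrogen has moved from oxygen to nitrogen, and a carbon with its amino group has moved from one carbon to another. Two bonds form, C4-C5 and N2-H6. Two break, C5-C8 and H6-O6. C8-O6 rises to a double bond, and C4-N2 drops to a single bond. Counted around, O6, H6, N2, C4, C5 and C8 are the reacting atoms, and at the transition state they form a ring of six atoms.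

Where do the four bonds that form or break stand at the near end of the stretch in which they change? The numbers need their footing. The level is B3LYP-D3(BJ)/def2-SVP in the gas phase and the energies are given in electronic energy, unless something else is named; a barrier is counted from the complex of the two partners. The bond orders are of Wiberg's kind, in the IAO basis and the charges are IAO charges. The pair that forms and the pair that breaks are the ones to look at here. In the calculation, at 1% of the stretch of the path in which the bonds change the electronic energy at B3LYP-D3(BJ)/def2-SVP in the gas phase is 20.5 kcal/mol above the complex of the two partners, with C4-C5 at 2.81 Å (bond order 0.01), N2-H6 at 1.61 Å (0.17), C5-C8 at 1.64 Å (0.94), H6-O6 at 0.99 Å (0.71).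

How many stages does the path have, with all of this to happen? The path has a single stage.

Where on that path does the transition state lie? The transition state lies at 41% of the stretch of the path in which the bonds change, and judged by how far the bond changes have come, the transition state is central.

How high is it? The calculation finds a 64.0 kcal/mol barrier in electronic energy above the complex of the two partners at B3LYP-D3(BJ)/def2-SVP in the gas phase. Beside it stands a 73.1 kcal/mol barrier in electronic energy above the complex of the two partners at ωB97M-V/def2-TZVP//B3LYP-D3(BJ)/def2-SVP in the gas phase.

Do the bonds change together or one after the other? The two bonds at H6 and the new bond between the carbons are the ones to compare. Along the path N2-H6 changes before C4-C5, and along the path C4-C5 lags behind H6-O6.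

And at the transition state itself, how does the carbon-carbon bond that breaks compare with its neighbours? C5-C8 is further along than C4-C5 at the transition state, and at the transition state, C5-C8 is less advanced than H6-O6.

One place remains to visit, on the far side of the transition state. There the eye goes to C4-C5 and C5-C8, the two bonds at C5, and to the two bonds at H6. There, at 74% of the stretch of the path in which the bonds change the electronic energy at B3LYP-D3(BJ)/def2-SVP in the gas phase is 40.3 kcal/mol above the complex of the two partners, with C4-C5 at 2.01 Å (bond order 0.75), N2-H6 at 1.02 Å (0.85), C5-C8 at 2.60 Å (0.04), H6-O6 at 1.78 Å (0.06). At 74% of that stretch the path is not yet at its end: the energy there lies 39.6 kcal/mol above the minimum at the product end of the path. The whole step comes out with a 0.7 kcal/mol reaction energy in electronic energy between the minima at the two ends of the path at B3LYP-D3(BJ)/def2-SVP in the gas phase.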